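`CC[C:4]1=[CH:8][C:5](=O)[C@H:2]1[Si](C)(C)C>>CC/[C:4]([CH:8]=[C:5]=O)=[CH:2]/[Si](C)(C)C`

`COC[C:4]1=[CH:8][C:5](=O)[C@H:2]1[Si](C)(C)C>>COC/[C:4]([CH:8]=[C:5]=O)=[CH:2]/[Si](C)(C)C`

Each of the two reactions drawn here, read from left to right, is an electrocyclic ring opening of a cyclobutenone to a vinylketene.

One group separates the two structures: the ethyl member bears an ethyl group on C4, and the methoxymethyl member bears a methoxymethyl group on that same atom. Each group joins C4 through a methylene carbon; in the methoxymethyl member, an oxygen atom stands between that methylene carbon and the terminal methyl carbon. The remaining atoms are shared. Each reactant has a four-membered ring of C2, C4, C8 and C5, with a ketone carbonyl at C5, a ring double bond between C4 and C8, and a stereocentre at C2 that carries a hydrogen and a trimethylsilyl group. In both reactions C5-C2 breaks and the ring opens. In the same step, C8-C4 drops to a single bond, while C4-C2 and C5-C8 each rise to a double bond. The changed group sits on C4, an atom of both C8-C4 and C4-C2, and C4 is bonded to C2, one end of the bond that breaks. Each product is an open chain: C5 holds the oxygen and a double bond to C8, and C4 holds the varied group and a double bond to C2, which keeps its hydrogen and trimethylsilyl group.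

The kind of energy and the medium stay the same throughout: electronic energy, in the gas phase; the energies at both levels rest on the geometries optimised at B3LYP-D3(BJ)/def2-SVP; the zero of both barriers is the reactant at its lowest located minimum; at 1.0 kcal/mol or less a gap counts as too close to call.

At B3LYP-D3(BJ)/def2-SVP the barrier is 22.5 kcal/mol for the ethyl member and 21.7 kcal/mol for the methoxymethyl member; with 0.8 kcal/mol between the two, the barriers are too close to call.

At ωB97M-V/def2-TZVP, the ethyl member has a barrier of 24.8 kcal/mol and the methoxymethyl member one of 23.2 kcal/mol; the methoxymethyl member's is the lower by 1.6 kcal/mol.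

Set against B3LYP-D3(BJ)/def2-SVP, ωB97M-V/def2-TZVP moves the ethyl member's barrier by +2.3 kcal/mol and the methoxymethyl member's by +1.5 kcal/mol; the methoxymethyl member's barrier less the ethyl member's makes a gap of -0.8 kcal/mol before the change and of -1.6 kcal/mol after, a move of 0.8 kcal/mol.

Over 350 counted pairs, made of 307 reactions of this class, a gap moves by 0.5 kcal/mol in the median where a barrier moves by 3.1 kcal/mol (sizes alone), and by 0.9 kcal/mol or less in eight pairs of ten; the order that is called at B3LYP-D3(BJ)/def2-SVP, in 237 pairs, stands at ωB97M-V/def2-TZVP in 192, is turned round in none and is too close to call in 45; the class's count takes in this pair too.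

Should a further pair of this class come up, what the gap is at B3LYP-D3(BJ)/def2-SVP serves as the estimate at ωB97M-V/def2-TZVP, and eight of ten stay within 0.9 kcal/mol of that; against a gap's 0.5 kcal/mol, a barrier's own median move is 3.1 kcal/mol: twice as much or more; how true either level is lies outside these numbers.

This pair's own move of the gap, 0.8 kcal/mol, lies within the 0.9 kcal/mol that covers eight cases of ten; at B3LYP-D3(BJ)/def2-SVP the two are too close to call; at ωB97M-V/def2-TZVP the methoxymethyl member has the lower barrier.

How often such an estimate holds was counted on some computed cases of the class; for further cases it may hold less often.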